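`C1=[CH:8][O:5][CH:1]=[N:4]N1`

A: C8 carries one hydrogen and sits in a ring double bond to its carbon neighbour, with O5 as its other neighbour. O5 is joined to C1, C1 is double-bonded to N4, and N4 has beside it the second ring nitrogen, which bears a hydrogen. The step as drawn is `C1=[CH:8][O:5][CH:1]=[N:4]N1>>c1[nH][n:4]([CH:1]=[O:5])[cH:8]1`.

B: What must change?

A: C8-O5 breaks and C8-N4 forms. C1-O5 rises to a double bond and C1-N4 drops to a single bond. The reactant is a six-membered ring, and the product is a four-membered ring bearing a formyl group.

B: What would one expect from the structures alone?

A: The forecaster reasoned that C8-O5 should lengthen first and loosen the ring. It expected C8 to swing toward N4 and C8-N4 to close only then, along a path of two stages.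

B: And the position of the transition state, and its height?

A: The four-membered product should lie well above the reactant. The forecaster concluded that the transition state would be late. The forecaster thought that charge separation and a poor orbital trajectory would add to the barrier as well.

B: Then to the calculation. What does it rest on?

A: The level is B3LYP-D3(BJ)/def2-SVP in the gas phase and the energies are given in electronic energy, unless something else is named; a barrier is counted from the minimum at the reactant end of the path. Bond orders are Wiberg bond orders in the IAO basis.

B: What do C8-N4 and C8-O5 look like on the climb?

A: For C8-N4 and C8-O5, 50% into the stretch of the path in which the bonds change, the electronic energy at B3LYP-D3(BJ)/def2-SVP in the gas phase stands at 82.0 kcal/mol above the minimum at the reactant end of the path; C8-N4 is 2.36 Å long (bond order 0.34), C8-O5 is 2.20 Å long (0.27).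

B: Where does the transition state lie?

A: The transition state comes at 56% of the stretch of the path in which the bonds change. The blind forecast that the transition state would be late holds: judged by how far the bond changes have come, the transition state is late.

B: How high is it?

A: The calculation gives a barrier in electronic energy above the minimum at the reactant end of the path at ωB97M-V/def2-TZVP//B3LYP-D3(BJ)/def2-SVP in the gas phase that comes to 87.8 kcal/mol. The path itself shows a barrier in electronic energy above the minimum at the reactant end of the path at B3LYP-D3(BJ)/def2-SVP in the gas phase that comes to 83.5 kcal/mol. The blind forecast of 50.0 kcal/mol for the barrier in electronic energy above the minimum at the reactant end of the path at B3LYP-D3(BJ)/def2-SVP in the gas phase came out 33.5 kcal/mol too low.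

B: Do the bonds change together or one after the other?

A: The blind forecast that C8-O5 would change before C8-N4 along the path holds: along the path C8-N4 lags behind C8-O5. C8-O5 is half changed at 33% of the stretch of the path in which the bonds change, and C8-N4 is half changed at 61% of that stretch.

B: How many stages does the path run in?

A: The blind forecast that the path would run in two stages does not hold: the path runs in one stage.

B: Where do C8-N4 and C8-O5 stand past the transition state?

A: On C8-O5 and C8-N4, 97% into the stretch of the path in which the bonds change, the electronic energy at B3LYP-D3(BJ)/def2-SVP in the gas phase stands at 35.5 kcal/mol above the minimum at the reactant end of the path; C8-N4 is 1.58 Å long (bond order 0.95), C8-O5 is 2.39 Å long (0.02). The point at 97% of that stretch is not the path's end: its energy stands 21.5 kcal/mol above the minimum at the product end of the path. The step comes with a 14.0 kcal/mol reaction energy in electronic energy between the minima at the two ends of the path at B3LYP-D3(BJ)/def2-SVP in the gas phase.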